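Bonds first, in `F/[CH:7]=[CH:8]/[CH:9]=[CH:4]/CCC[CH:3]=[CH2:6]>>F[C@H:7]1[CH2:6][C@H:3]2CCC[C@H:4]2[CH:9]=[CH:8]1`: C4-C3 has to be made, and C7-C6 has to be made. No bond breaks as drawn. C3-C6 drops to a single bond. C4-C9 drops to a single bond, and so does C8-C7. C9-C8 rises to a double bond. The fluorine stays on C7. Three methylene groups link C4 and C3 in the reactant. So the product has a six-membered ring through C3, C4, C9, C8, C7 and C6, with a five-membered ring fused to it at C4-C3.

The step drawn here, read from left to right, is an intramolecular Diels-Alder reaction.

Now the geometry. I fix it at B3LYP-D3(BJ)/def2-SVP: the saddle point and the minima on both sides are optimised there, and every other level is a single point on those structures. The saddle point is cis. How high is the barrier at that level? What does each other level give for this saddle point? How far does each value stand from the first?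

What follows is electronic energy at B3LYP-D3(BJ)/def2-SVP in the gas phase, with each barrier counted from the reactant at its lowest located minimum, wherever nothing else is named. I start at the geometry's own level, where the calculation gives a 21.5 kcal/mol barrier at B3LYP-D3(BJ)/def2-SVP in the gas phase, in electronic energy, above the reactant at its lowest located minimum. Next I change the basis set and find a 21.3 kcal/mol barrier at B3LYP-D3(BJ)/6-31G(d)//B3LYP-D3(BJ)/def2-SVP in the gas phase, in electronic energy, above the reactant at its lowest located minimum. I keep that basis set for the next level, which has a 27.5 kcal/mol barrier at B3LYP/6-31G(d)//B3LYP-D3(BJ)/def2-SVP in the gas phase, in electronic energy, above the reactant at its lowest located minimum. Now another functional, with the basis set I began with: here stands a 19.3 kcal/mol barrier at PBE0-D3(BJ)/def2-SVP//B3LYP-D3(BJ)/def2-SVP in the gas phase, in electronic energy, above the reactant at its lowest located minimum. One more on that basis set brings a 25.0 kcal/mol barrier at ωB97X-D/def2-SVP//B3LYP-D3(BJ)/def2-SVP in the gas phase, in electronic energy, above the reactant at its lowest located minimum. The last level carries a 24.6 kcal/mol barrier at M06-2X/6-311+G(d,p)//B3LYP-D3(BJ)/def2-SVP in the gas phase, in electronic energy, above the reactant at its lowest located minimum.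

Now the two ends of the path, in the same order of levels. I begin with a -35.4 kcal/mol reaction energy at B3LYP-D3(BJ)/def2-SVP in the gas phase, in electronic energy, between the reactant and the product, each at its lowest located minimum, and then I have a -35.9 kcal/mol reaction energy at B3LYP-D3(BJ)/6-31G(d)//B3LYP-D3(BJ)/def2-SVP in the gas phase, in electronic energy, between the reactant and the product, each at its lowest located minimum. The next two levels give a -31.2 kcal/mol reaction energy at B3LYP/6-31G(d)//B3LYP-D3(BJ)/def2-SVP in the gas phase, in electronic energy, between the reactant and the product, each at its lowest located minimum and a -45.1 kcal/mol reaction energy at PBE0-D3(BJ)/def2-SVP//B3LYP-D3(BJ)/def2-SVP in the gas phase, in electronic energy, between the reactant and the product, each at its lowest located minimum. I finish with a -43.4 kcal/mol reaction energy at ωB97X-D/def2-SVP//B3LYP-D3(BJ)/def2-SVP in the gas phase, in electronic energy, between the reactant and the product, each at its lowest located minimum and a -38.5 kcal/mol reaction energy at M06-2X/6-311+G(d,p)//B3LYP-D3(BJ)/def2-SVP in the gas phase, in electronic energy, between the reactant and the product, each at its lowest located minimum.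

That leaves the shifts, each taken against the geometry's own level. I take the change of basis set: from B3LYP-D3(BJ)/def2-SVP to B3LYP-D3(BJ)/6-31G(d)//B3LYP-D3(BJ)/def2-SVP the barrier, counted from the reactant at its lowest located minimum, moves by 0.2 kcal/mol: the two values count as about the same; both barriers are in electronic energy in the gas phase. Then the next level on that basis set: from B3LYP-D3(BJ)/def2-SVP to B3LYP/6-31G(d)//B3LYP-D3(BJ)/def2-SVP the barrier, counted from the reactant at its lowest located minimum, rises by 6.0 kcal/mol; both barriers are in electronic energy in the gas phase. Now the other functional: from B3LYP-D3(BJ)/def2-SVP to PBE0-D3(BJ)/def2-SVP//B3LYP-D3(BJ)/def2-SVP the barrier, counted from the reactant at its lowest located minimum, falls by 2.2 kcal/mol; both barriers are in electronic energy in the gas phase. One more on the original basis set: from B3LYP-D3(BJ)/def2-SVP to ωB97X-D/def2-SVP//B3LYP-D3(BJ)/def2-SVP the barrier, counted from the reactant at its lowest located minimum, rises by 3.5 kcal/mol; both barriers are in electronic energy in the gas phase. And the last level: from B3LYP-D3(BJ)/def2-SVP to M06-2X/6-311+G(d,p)//B3LYP-D3(BJ)/def2-SVP the barrier, counted from the reactant at its lowest located minimum, rises by 3.1 kcal/mol; both barriers are in electronic energy in the gas phase.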